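In `C#C[C@@H]1[NH:8][C@@H:4]1C>>C#C[C@@H]1[NH2+:8][C-:4]1C`, N8-H4 has to form and C4-H4 has to break. What changes in this step is this: a hydrogen-nitrogen bond forms and a carbon-hydrogen bond breaks; the class of this step holds steps that start from one molecule, taken from two public data sets and computed anew, that share one pattern of such changes with it. The class takes in which changing bonds share an atom and leaves out all else in a structure; in size the members go up to 9 non-hydrogen atoms.

What is the starting molecule? It is `C#C[C@@H]1[NH:8][C@@H:4]1C`, an aziridine: a three-membered ring of one nitrogen and two carbons. One ring carbon bears an ethynyl group and a hydrogen. The other ring carbon is C4, which bears a methyl group and H4 and carries a stereo mark as drawn. The nitrogen is N8, which bears one hydrogen in addition to its two ring bonds.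

Where does H4 stand on each side of the arrow? On the left it is bonded to C4, and on the right it is bonded to N8. C4 and N8 are direct neighbours in the ring. One molecule stands on each side of the arrow.

What is new in the product? The product is `C#C[C@@H]1[NH2+:8][C-:4]1C`. N8 now has four bonds, two of them to hydrogen, and bears a formal positive charge. C4 now has three bonds, to the methyl group and its two ring neighbours; it bears a formal negative charge and no hydrogen, and it carries no stereo mark. The two formal charges stand on adjacent atoms, and the molecule as a whole is neutral.

Measured from the minimum at the reactant end of the path, the two barriers share one level, B3LYP-D3(BJ)/def2-SVP, which also gave geometries and harmonic frequencies; the gas counts as ideal, 1 atm, 298.15 K; in this class one molecule passes through the saddle point. A free energy of activation holds more than the electronic barrier: the changes in zero-point energy and thermal enthalpy, and the entropy change times minus the temperature. -3.9 kcal/mol: that is the correction of this step, whose barrier is 69.2 kcal/mol in electronic energy and 65.3 kcal/mol in free energy. -0.1 kcal/mol is the entropy term by itself: translation and nearly all rotation of the single molecule carry through to the saddle point unchanged. The class is counted over 197 steps: their median correction is -3.7 kcal/mol, and four in five of them fall between -4.4 kcal/mol and -3.0 kcal/mol; the step told here lies inside that range. An estimate for a further step of the class: its electronic barrier with 3.7 kcal/mol taken off, give or take 0.7 kcal/mol; at least four counted steps in five bear that out. Applied here the rule yields 65.5 kcal/mol, the calculation 65.3 kcal/mol; that leaves 0.2 kcal/mol, which is inside the margin.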